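`C/[N:3]=[CH:1]/[O:4][c:7]1ccc(Cl)cn1`

Student: What happens in this step, bond by bond, and how high is the climb?

Tutor: Start with what the drawing shows. N3 carries a methyl group and a double bond to C1. C1 carries one hydrogen and is joined to O4, and O4 links C1 to C7, a carbon of a pyridine ring. C7 stands next to the ring nitrogen, and a chlorine sits on the ring carbon opposite C7. The step as drawn is `C/[N:3]=[CH:1]/[O:4][c:7]1ccc(Cl)cn1>>C[N:3]([CH:1]=[O:4])[c:7]1ccc(Cl)cn1`. Two bonds are at stake: C7-N3 forms and C7-O4 breaks. In the drawing, C1-N3 drops to a single bond and O4-C1 rises to a double bond. The step drawn here, read from left to right, is a Chapman rearrangement.

So what would one expect from these structures alone? The forecaster reasoned that N3 would attack C7 with its lone pair. It pictured N3, C1, O4 and C7 all bonded or partly bonded at once. The forecaster argued that this arrangement would set the height of the barrier. The forecaster expected the ring nitrogen and the chlorine to lower the cost of that attack. The forecaster reasoned that the attack of N3 would drive the process, and that C7-N3 should form ahead of the cleavage of C7-O4. The ring would first have to take up charge before O4 could leave. The transition state should lie roughly midway between reactant and product. An addition-like phase and then an elimination-like phase should pass through a single saddle, which would make a path in two stages.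

Now to the calculation. For all the numbers here, what follows is electronic energy at B3LYP-D3(BJ)/def2-SVP in the gas phase wherever nothing else is named, with each barrier counted from the minimum at the reactant end of the path. Further, by bond order is meant the Wiberg bond order in the IAO basis, by charge the IAO charge.

Keep your eye on C7 and its two partners, N3 and O4: 26% into the stretch of the path in which the bonds change, the electronic energy at B3LYP-D3(BJ)/def2-SVP in the gas phase stands at 36.0 kcal/mol above the minimum at the reactant end of the path; C7-N3 is 1.94 Å long (bond order 0.33), C7-O4 is 1.61 Å long (0.70).

Where does the transition state lie? The transition state lies at 36% of the stretch of the path in which the bonds change. The blind forecast that the transition state would be central holds: judged by how far the bond changes have come, the transition state is central.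

The calculation gives a barrier in electronic energy above the minimum at the reactant end of the path at B3LYP-D3(BJ)/def2-SVP in the gas phase that comes to 38.8 kcal/mol. Beside it stands a barrier in electronic energy above the minimum at the reactant end of the path at ωB97M-V/def2-TZVP//B3LYP-D3(BJ)/def2-SVP in the gas phase that comes to 40.1 kcal/mol. The blind forecast of 31.0 kcal/mol for the barrier in electronic energy above the minimum at the reactant end of the path at B3LYP-D3(BJ)/def2-SVP in the gas phase lies 7.8 kcal/mol under the calculated value.

And do the two bonds at C7 change together or one after the other? The blind forecast that C7-N3 would change before C7-O4 along the path does not hold: along the path C7-N3 and C7-O4 change together. C7-N3 and C7-O4 are about equally far along at the transition state. C7-N3 is half changed at 38% of the stretch of the path in which the bonds change, and C7-O4 is half changed at 39% of that stretch.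

On the profile as a whole, the blind forecast that the path would run in two stages does not hold: the path runs in one stage.

Look once more at C7-N3 and C7-O4: 48% into the stretch of the path in which the bonds change, the electronic energy at B3LYP-D3(BJ)/def2-SVP in the gas phase stands at 32.8 kcal/mol above the minimum at the reactant end of the path; C7-N3 is 1.71 Å long (bond order 0.70), C7-O4 is 1.87 Å long (0.31).

At 48% of that stretch the path is not yet at its end: the energy there lies 57.9 kcal/mol above the minimum at the product end of the path. The whole step has a reaction energy of -25.1 kcal/mol in electronic energy between the minima at the two ends of the path at B3LYP-D3(BJ)/def2-SVP in the gas phase.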